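`CO[C@@H:7]1[C:5](=O)[CH:4]=[C:2]1O[Si](C)(C)C>>CO/[CH:7]=[C:2](/O[Si](C)(C)C)[CH:4]=[C:5]=O`

`CO[C@H:7]1[C:5](=O)[CH:4]=[C:2]1[Si](C)(C)C>>CO/[CH:7]=[C:2](/[Si](C)(C)C)[CH:4]=[C:5]=O`

One class holds both reactions shown: taken from left to right as drawn, either one is an electrocyclic ring opening of a cyclobutenone to a vinylketene.

The single change between the two structures is the group on C2: the trimethylsiloxy member carries a trimethylsiloxy group there, bonded through oxygen, and the trimethylsilyl member carries a trimethylsilyl group, bonded through silicon. On the left-hand side of each reaction stands a four-membered carbon ring with a ketone carbonyl and a ring double bond. Its ring carbon C7 bears a methoxy group and one hydrogen. On the right-hand side of each reaction stands an open chain, a vinylketene with its ketene end at C5, joined through C4 to C2, and with C7 and its methoxy group at the other end. The same bonds change in both reactions. C5-C7 breaks, and the ring is gone. C4-C2 drops to a single bond, C2-C7 rises to a double bond, and C5-C4 rises to a double bond. On either side the changed group stands on C2, an end of C4-C2 and of C2-C7, and next to C7, an end of the bond that breaks. On the left-hand side C2 is a ring carbon, on the right-hand side a chain carbon between C4 and C7.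

Lower means further towards the negative; at 1.0 kcal/mol or less apart, two reaction energies are too close to call; structures are not part of the comparison: reactants and products are those of B3LYP-D3(BJ)/def2-SVP, and so are the harmonic frequencies; right-hand side less left-hand side, taken between the reactant and the product, each at its lowest located minimum: that is either member's reaction energy; the reaction energies compared come from the single level B3LYP-D3(BJ)/def2-SVP, for the gas phase; zero-point correction means adding, for each molecule, the energy that its harmonic vibrations keep at absolute zero.

In electronic energy the trimethylsiloxy member shows a reaction energy of 3.7 kcal/mol, the trimethylsilyl member one of -8.5 kcal/mol: a difference of 12.2 kcal/mol, and the trimethylsilyl member lies lower.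

Taken in the zero-point-corrected energy, the reaction energy is 2.2 kcal/mol in the trimethylsiloxy member's case and -9.5 kcal/mol in the trimethylsilyl member's: a difference of 11.7 kcal/mol, and the trimethylsilyl member lies lower.

The difference, the trimethylsilyl member's reaction energy less the trimethylsiloxy member's, is what a formal exchange would cost or give: the trimethylsilyl member's reaction forwards together with the trimethylsiloxy member's backwards.

As the kind of energy changes, the trimethylsiloxy member's reaction energy shifts by -1.5 kcal/mol, the trimethylsilyl member's by -1.0 kcal/mol; the difference was -12.2 kcal/mol and becomes -11.7 kcal/mol: a change of 0.5 kcal/mol.

For 275 pairs from 256 reactions of the class, by size, reaction energies shift by 1.1 kcal/mol in the median and differences change by 0.2 kcal/mol; eight in ten differences change by no more than 0.4 kcal/mol; of 198 pairs with a lower member in electronic energy, that member is still the lower in the zero-point-corrected energy in 193, the other one in none, and the call is too close in 5; this pair was itself counted.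

On a further pair from this class, the difference in electronic energy serves as the estimate in the zero-point-corrected energy, to within 0.4 kcal/mol eight times out of ten; of the 198 ranked pairs the ranking survives in 193; for a single reaction energy the median shift is 1.1 kcal/mol, two times the difference's 0.2 kcal/mol or more; the 0.4 kcal/mol reflects how the differences scatter, not how accurate the harmonic treatment is.

For this pair the rule is off by 0.5 kcal/mol, a miss outside the 0.4 kcal/mol that covers eight pairs in ten; the ranking is the same both times: the trimethylsilyl member lies lower in electronic energy and in the zero-point-corrected energy.

How often such an estimate holds was counted on some computed cases of the class; for further cases it may hold less often.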